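`CO[C:3](=[CH2:4])[O:8][CH2:6][C:9]#[C:1]c1cccc(C#N)c1>>CO[C:3]([CH2:4][C:1](c1cccc(C#N)c1)=[C:9]=[CH2:6])=[O:8]`

`CO[C:3](=[CH2:4])[O:8][CH2:6][C:9]#[C:1]c1ccc(C#N)cc1>>CO[C:3]([CH2:4][C:1](c1ccc(C#N)cc1)=[C:9]=[CH2:6])=[O:8]`

Read from left to right, both reactions drawn here are of one class: each is a propargyl Claisen-type [3,3]-sigmatropic rearrangement to an allene.

The single change between the two structures lies in the position of the cyano group on the aryl ring: the 3-cyanophenyl member carries it meta to the ring carbon bonded to C1, the 4-cyanophenyl member para to that carbon. The rest of the two drawings is identical, and one account serves for both. Each reactant is a ketene acetal. C3 bears a methoxy group and O8 and is doubly bonded to the methylene carbon C4; O8 leads through the methylene carbon C6 to the alkyne carbon C9, and C9 is triply bonded to C1, which bears the aryl ring. In the reaction C4-C1 forms and O8-C6 breaks. C3-O8 rises to a double bond, C6-C9 rises to a double bond, and C4-C3 drops to a single bond. C9-C1, triple in the reactant, is a double bond in the product. At the transition state the reacting atoms form a ring of six atoms: C1, C9, C6, O8, C3 and C4. The aryl ring stands on C1, an atom that gains a bond, and the cyano group stands on that ring, on neither a reacting atom nor a neighbour of one. Each product is an allene and a methyl ester. C3 is the carbonyl carbon, with O8 as carbonyl oxygen and the methoxy group on C3, and C4 is a methylene link to C1. C1, C9 and C6 make up the allene, with C6 as its terminal methylene carbon and the cyanophenyl ring on C1.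

Two barriers that lie 1.0 kcal/mol or less apart count as too close to call; the kind of energy and the medium stay the same throughout: electronic energy, in the gas phase; each structure is the one optimised at B3LYP-D3(BJ)/def2-SVP, whatever the level of its energy; the zero of both barriers is the reactant at its lowest located minimum.

The 3-cyanophenyl member comes to a barrier of 25.1 kcal/mol at B3LYP/def2-SVP, the 4-cyanophenyl member to one of 25.7 kcal/mol: 0.6 kcal/mol apart, and so too close to call.

At B3LYP-D3(BJ)/def2-SVP the calculation gives 20.6 kcal/mol for the 3-cyanophenyl member and 22.4 kcal/mol for the 4-cyanophenyl member, a gap of 1.8 kcal/mol with the 3-cyanophenyl member as the lower.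

Set against B3LYP/def2-SVP, B3LYP-D3(BJ)/def2-SVP moves the 3-cyanophenyl member's barrier by -4.5 kcal/mol and the 4-cyanophenyl member's by -3.3 kcal/mol; the gap between the two, counted as the 4-cyanophenyl member's barrier less the 3-cyanophenyl member's, changes from +0.6 kcal/mol to +1.8 kcal/mol, by 1.2 kcal/mol.

For the 100 pairs counted in this class, which 73 reactions make up, the sizes of the moves have these medians: 3.0 kcal/mol for a barrier, 0.7 kcal/mol for a gap; for eight of ten gaps the move is 1.1 kcal/mol or less; taken over the 80 pairs whose gap is called at B3LYP/def2-SVP: the same order at B3LYP-D3(BJ)/def2-SVP in 66, the other order in 3, too close to call in 11; this pair is one of those counted.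

If a further pair of this class is in question, carry the gap over from B3LYP/def2-SVP to B3LYP-D3(BJ)/def2-SVP unchanged and allow 1.1 kcal/mol, which covers eight cases of ten; a barrier by itself moves by 3.0 kcal/mol in the median, at least twice as far as a gap (0.7 kcal/mol); how true either level is lies outside these numbers.

This pair's gap moves by 1.2 kcal/mol, beyond the allowance of 1.1 kcal/mol; at B3LYP/def2-SVP the two are too close to call; at B3LYP-D3(BJ)/def2-SVP the 3-cyanophenyl member has the lower barrier.

How often such an estimate holds was counted on some computed cases of the class; for further cases it may hold less often.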